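`C=[C:3]1O[CH:2]1/[C:4](C)=[N:9]/C`

Let us put the bonds on the board. N9-C3 forms and C3-C2 breaks. Beside these, C4-C2 rises to a double bond and N9-C4 drops to a single bond. That is the whole list, so let us see where these atoms stand in the structures.

The reactant is `C=[C:3]1O[CH:2]1/[C:4](C)=[N:9]/C`. C3 and C2 share a ring of three atoms with an oxygen. C3 also carries a methylene group outside that ring. C2 carries C4, and C4 bears a methyl group and is doubly bonded to N9, which has a methyl group of its own. The product is `C=[C:3]1O[CH:2]=[C:4](C)[N:9]1C`, a ring of five atoms. There the oxygen still joins C3 and C2, and the way round runs from C2 through C4 and N9 to C3. The methylene group on C3 is drawn the same on both sides.

At the saddle point the reacting atoms C3, C2, C4 and N9 form a ring of four atoms. C3 gives up one neighbour in that ring and takes the atom at the other end of the chain.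

What do we want to know? Where along the path does the transition state lie? How long are N9-C3 and C3-C2 there, and what bond orders do they have? How high is the barrier? And where do the atoms stand on the product side of the summit?

Two conventions for the board. On the bonding language, by bond order is meant the Wiberg bond order in the IAO basis, by charge the IAO charge. On the energies, the level is B3LYP-D3(BJ)/def2-SVP in the gas phase and the energies are given in electronic energy, unless something else is named; a barrier is counted from the minimum at the reactant end of the path.

Now we walk from the reactant end and stop at the summit, with our eyes on C3 and its two partners, C2 and N9. In the calculation, 33% into the stretch of the path in which the bonds change, the electronic energy at B3LYP-D3(BJ)/def2-SVP in the gas phase stands at 51.4 kcal/mol above the minimum at the reactant end of the path; N9-C3 is 2.02 Å long (bond order 0.39), C3-C2 is 1.77 Å long (0.52). As for the place of the summit, the transition state lies at 33% of the stretch of the path in which the bonds change, and judged by how far the bond changes have come, the transition state is central.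

For each of the two bonds we can also ask where its own midpoint lies. C3-C2 is half changed at 34% of the stretch of the path in which the bonds change. N9-C3 is half changed at 47% of that stretch. Does the path pause anywhere between the two ends? The computed profile says that the path runs in one stage.

Next we look beyond the summit, again at C3, and ask what remains between it and C2 and what has been built toward N9. On that side, 73% into the stretch of the path in which the bonds change, the electronic energy at B3LYP-D3(BJ)/def2-SVP in the gas phase stands at 18.1 kcal/mol above the minimum at the reactant end of the path; N9-C3 is 1.73 Å long (bond order 0.81), C3-C2 is 2.07 Å long (0.04).

That leaves the height of the summit. The path itself carries a 51.4 kcal/mol barrier in electronic energy above the minimum at the reactant end of the path at B3LYP-D3(BJ)/def2-SVP in the gas phase. A single-point energy on the same geometries yields a 54.8 kcal/mol barrier in electronic energy above the minimum at the reactant end of the path at ωB97M-V/def2-TZVP//B3LYP-D3(BJ)/def2-SVP in the gas phase.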